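At the reactant end of the path, before any bond has started to change, the whole step stands as drawn: `C[C:5]#[N+:7][N-:3][C:4](c1ccncc1)=[O:9]>>C[c:5]1[n:7][n:3][c:4](-c2ccncc2)[o:9]1`. As drawn, from left to right, this step is a ring closure of an N-acyl nitrile imine to a 1,3,4-oxadiazole.

Start with what is on the page. The reactant, `C[C:5]#[N+:7][N-:3][C:4](=[O:9])c1ccncc1`, is one open chain of five atoms that matter here, running C5, N7, N3, C4, O9. C5 carries a methyl group and is joined to N7 by a triple bond. N7 carries the formal positive charge and has two neighbours, C5 and N3. N3 carries the formal negative charge and also has two neighbours, N7 and C4. C4 is the carbonyl carbon: it holds O9 by a double bond, and its third neighbour is a pyridine ring, attached through the ring carbon opposite the ring nitrogen. O9 is bonded to C4 alone and is the other end of the chain. So the two ends of the chain are C5 and O9, and those are the atoms that have to meet.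

The product, `Cc1nnc(-c2ccncc2)o1`, has the same five atoms in a five-membered ring: two carbons, two nitrogens and one oxygen. No atom leaves and none comes in, so the product is an isomer of the reactant, and both formal charges are gone.

Bond by bond, the change is short to write. C5-O9 forms, and it is the one new bond of the step. No bond breaks. Three bonds change their order, read from the ring drawn with alternating bonds. C5-N7 drops from a triple to a double bond. C4-O9 drops to a single bond. N3-C4 rises to a double bond.

Now the groups. The methyl group stays on C5 and the pyridine ring stays on C4, so these two groups end up on the two ring carbons. O9 links those carbons on one side of the ring, and the two nitrogens link them on the other. N3 and N7 carry no substituent at either end of the path, and the link between the two nitrogens stays in place. The pyridine nitrogen stands outside all of this: it carries no label, and each bond to it stays as drawn.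

A bond's progress is the share made of its change in Wiberg bond order from end to end of the path; the energies, electronic, in the gas phase, at B3LYP-D3(BJ)/def2-SVP, count from the minimum at the reactant end of the path. This step's barrier is 7.1 kcal/mol and its reaction energy -31.4 kcal/mol. The saddle point in numbers: C5-O9 2.31 Å (bond order 0.21). The forming bond has come 16% of its way at the saddle point; the 97 steps of its class computed alike show a median of 16%, eight of ten between 15% and 17%: this step lies at that median. These steps split at their median reaction energy, -31.8 kcal/mol: the more downhill half has its saddle points at a median of 16%, the other half at 16%: within a point of each other: in this class the two halves do not part; this step is of the less downhill half. Beside two other classes computed alike, from the most downhill on, each with its median reaction energy and the median of how far the bonds have come at its saddle points: 229 steps of the kind a 1,3-dipolar cycloaddition of a nitrone to an alkyne: -43.2 kcal/mol, 31%; this step's own class, 97 steps: -31.8 kcal/mol, 16%; 60 steps of the kind a four-centre elimination of a hydrogen halide: +14.1 kcal/mol, 50%. On a next step of this step's class allow for one point to either side of the class's median: eight of ten or more of its steps lie within that. On the same geometries the more reliable ωB97M-V/def2-TZVP gives this step a reaction energy of -39.5 kcal/mol. At ωB97M-V/def2-TZVP the median reaction energy for this step's class would be about -41 kcal/mol in place of -31.8 kcal/mol.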